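`C[c:6]1[c:3](N)[n:8]o[cH:5]1`

Which bonds have to be made and broken between C5, N8, C3 and C6 in `C[c:6]1[c:3](N)[n:8]o[cH:5]1>>C[C:6]1=[C:3](N)[N:8]2O[C@H:5]21`?

This step is classed by the bonds that change in it: a carbon-nitrogen bond forms, an aromatic carbon-carbon bond becomes a double bond, an aromatic carbon-carbon bond becomes a single bond, an aromatic carbon-nitrogen bond becomes a single bond, an aromatic carbon-oxygen bond becomes a single bond and an aromatic nitrogen-oxygen bond becomes a single bond; the other members are steps that start from one molecule, taken from two public data sets and computed anew, that share this pattern. For the class it counts which bonds change and which of them share an atom, nothing else in the molecule; no member has more than 10 non-hydrogen atoms.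

C5-N8 is the one bond to make. In the reactant, C5 and N8 are linked through the ring oxygen. That reactant is an isoxazole, a five-membered ring drawn aromatic, which runs from C5 through the oxygen to N8, then C3, then C6, and back to C5. C5 bears a hydrogen, C3 an amino group and C6 a methyl group, while N8 carries no substituent. C6-C5 drops to a single bond. C3-C6 rises to a double bond. C3-N8 drops to a single bond.

The product is a fused bicycle: a three-membered ring of C5, N8 and the oxygen shares the new bond with a four-membered ring of C5, C6, C3 and N8. C5 now bears a hydrogen, the oxygen, N8 and C6, and it is drawn as a stereocentre. N8 now bears three ring bonds, to C3, the oxygen and C5. C3 and C6, with their amino and methyl groups, are the two ends of the new double bond.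

Both barriers count from the minimum at the reactant end of the path, at B3LYP-D3(BJ)/def2-SVP in the gas phase, with geometries and harmonic frequencies of that level; in this class one molecule passes through the saddle point. A barrier with zero-point energy is the electronic barrier plus the change in the energy that vibrations retain at absolute zero. This step's barrier goes from 95.3 kcal/mol in electronic energy to 91.8 kcal/mol with zero-point energy: by -3.5 kcal/mol. 32 steps of the class are counted: their median correction is -3.2 kcal/mol, and four of five run from -3.6 kcal/mol to -2.5 kcal/mol; this step's correction lies inside that range. To estimate a further step of this class, take 3.2 kcal/mol off its electronic barrier and expect to be within 0.7 kcal/mol, as for at least four in five counted steps. For this step the median correction gives 92.1 kcal/mol, the computed barrier 91.8 kcal/mol: a gap of 0.3 kcal/mol, inside the margin.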